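Start at the reactant end of the path and trust only what is drawn: `C/[C:5](=[S+]/[C-:3](c1ccco1)c1ccco1)[CH3:2]>>C[C:5](S[CH:3](c1ccco1)c1ccco1)=[CH2:2]`. The step drawn here, read from left to right, is a 1,4-shift of a hydrogen in a thiocarbonyl ylide, from an alkyl group on one ylide carbon to the other ylide carbon, giving a vinyl sulfide. A name proves nothing, so read the atoms one by one. In the reactant `C[C:5]([CH3:2])=[S+][C-:3](c1ccco1)c1ccco1`, sulfur carries a formal positive charge and is double-bonded to C5. C5 also bears two methyl groups, and one of those methyl carbons is C2, with H2 among its hydrogens. The other neighbour of sulfur is C3, which carries a formal negative charge and two furan rings. Now look across the arrow. In the product `[CH2:2]=[C:5](C)S[CH:3](c1ccco1)c1ccco1`, the former H2 stands on C3, and C3 carries no formal charge. C5 keeps its other methyl group and is joined to C2 by a double bond. H2-C2 breaks, H2-C3 forms, C2-C5 rises to a double bond, and the bond from C5 to sulfur drops to a single bond. That much the structures settle. Heights and timing lie outside any drawing; for those, ask the calculation.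

In what comes, energies are given in electronic energy at B3LYP-D3(BJ)/def2-SVP in the gas phase, unless something else is named, and a barrier is counted from the minimum at the reactant end of the path. For the bonds, bond orders are Wiberg bond orders in the IAO basis and charges are IAO charges.

Take H2 with its two carbons, C2 and C3: how far from each does it stand at the opening of the stretch? Here, 2% into the stretch of the path in which the bonds change, the electronic energy at B3LYP-D3(BJ)/def2-SVP in the gas phase stands at 9.7 kcal/mol above the minimum at the reactant end of the path; H2-C3 is 2.20 Å long (bond order 0.05), H2-C2 is 1.12 Å long (0.88).

Where does the transition state lie? The transition state lies at 50% of the stretch of the path in which the bonds change.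

A place on the stretch is one measure; how much of the change in bond order has been made there? The two forming and breaking bonds have made 42% of their change in bond order at the transition state, on average: by that measure (under 40% early, over 60% late) it is central; where it lies on the way, in per cent of the stretch, is another measure.

And how high is that transition state? The calculation gives a barrier in electronic energy above the minimum at the reactant end of the path at B3LYP-D3(BJ)/def2-SVP in the gas phase that comes to 19.8 kcal/mol. Beside it stands a barrier in electronic energy above the minimum at the reactant end of the path at ωB97M-V/def2-TZVP//B3LYP-D3(BJ)/def2-SVP in the gas phase that comes to 17.8 kcal/mol.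

Do H2-C2 and H2-C3 change one after the other, or together? Along the path H2-C2 and H2-C3 change together.

A sceptic checks each bond on its own: at what point of the stretch is each of the two half changed? H2-C2 is half changed at 52% of the stretch of the path in which the bonds change, and H2-C3 is half changed at 55% of that stretch.

Now go to the close of the stretch: how firmly does C3 hold H2 there, and what remains of H2-C2? 95% into the stretch of the path in which the bonds change, the electronic energy at B3LYP-D3(BJ)/def2-SVP in the gas phase stands at 6.4 kcal/mol below the minimum at the reactant end of the path; H2-C3 is 1.11 Å long (bond order 0.85), H2-C2 is 1.99 Å long (0.04).

Yet the point at 95% of that stretch is not the path's end: its energy stands 15.3 kcal/mol above the minimum at the product end of the path. The step has a reaction energy of -21.7 kcal/mol in electronic energy between the minima at the two ends of the path at B3LYP-D3(BJ)/def2-SVP in the gas phase. With the geometries unchanged, a better level, ωB97M-V/def2-TZVP, gives this step a reaction energy of -30.7 kcal/mol.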